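`O=[C:6]1[CH2:1][CH:2]=[CH:3][C@H:5](c2ccc(C(F)(F)F)cc2)[O:7]1`

Two bonds have to break, C1-C6 and C5-O7, and no bond forms between atoms that were apart. C1-C2 rises to a double bond, C3-C5 rises to a double bond and O7-C6 rises to a double bond, while C2-C3 drops to a single bond. The ring of `O=[C:6]1[CH2:1][CH:2]=[CH:3][C@H:5](c2ccc(C(F)(F)F)cc2)[O:7]1` has six atoms; C6 carries the carbonyl oxygen, and C5 carries the benzene ring with its trifluoromethyl group. The products are `O=C=O` and the diene `C=C/C=C\c1ccc(C(F)(F)F)cc1`.

As drawn, from left to right, this step is a retro-hetero-Diels-Alder loss of carbon dioxide from a 3,6-dihydro-2-pyranone to a diene.

How high is the saddle point between these structures? And does its height stay the same number from one kind of energy to the next?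

The level is ωB97M-V/def2-TZVP//B3LYP-D3(BJ)/def2-SVP in the gas phase and the energies are given in electronic energy, unless something else is named; a barrier is counted from the reactant at its lowest located minimum. For the bare electronic energy, the calculation finds a 45.9 kcal/mol barrier in electronic energy above the reactant at its lowest located minimum at ωB97M-V/def2-TZVP//B3LYP-D3(BJ)/def2-SVP in the gas phase.

What does the zero-point energy do to that figure? The step then has a 43.4 kcal/mol barrier in electronic energy with zero-point energy above the reactant at its lowest located minimum at ωB97M-V/def2-TZVP//B3LYP-D3(BJ)/def2-SVP in the gas phase. Going from electronic energy to electronic energy with zero-point energy at B3LYP-D3(BJ)/def2-SVP in the gas phase lowers the barrier, counted from the reactant at its lowest located minimum, by 2.5 kcal/mol.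

Where does the enthalpy place the saddle point? The computed value is a 43.6 kcal/mol barrier in enthalpy above the reactant at its lowest located minimum at ωB97M-V/def2-TZVP//B3LYP-D3(BJ)/def2-SVP in the gas phase.

And the free energy? The free energy of activation is the difference in Gibbs energy between the transition state and the starting minimum, the quantity that enters the exponent of a rate expression. For this step the calculation arrives at a 45.9 kcal/mol barrier in free energy (harmonic, 1 atm) above the reactant at its lowest located minimum at ωB97M-V/def2-TZVP//B3LYP-D3(BJ)/def2-SVP in the gas phase. Going from electronic energy to free energy (harmonic, 1 atm) at B3LYP-D3(BJ)/def2-SVP in the gas phase moves the barrier, counted from the reactant at its lowest located minimum, by 0.0 kcal/mol, which counts as about the same.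

Does the treatment of the low modes change this number? With those modes handled after Grimme, the step shows a 44.3 kcal/mol barrier in free energy (low modes after Grimme, 1 atm) above the reactant at its lowest located minimum at ωB97M-V/def2-TZVP//B3LYP-D3(BJ)/def2-SVP in the gas phase. Going from electronic energy to free energy (low modes after Grimme, 1 atm) at B3LYP-D3(BJ)/def2-SVP in the gas phase lowers the barrier, counted from the reactant at its lowest located minimum, by 1.5 kcal/mol.

One question remains: what does a change of standard state do? The harmonic treatment now yields a 45.9 kcal/mol barrier in free energy (harmonic, 1 M) above the reactant at its lowest located minimum at ωB97M-V/def2-TZVP//B3LYP-D3(BJ)/def2-SVP in the gas phase. The treatment of the low modes after Grimme comes to a 44.3 kcal/mol barrier in free energy (low modes after Grimme, 1 M) above the reactant at its lowest located minimum at ωB97M-V/def2-TZVP//B3LYP-D3(BJ)/def2-SVP in the gas phase.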